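When people quote the barrier of this step, `Br[C:7]([CH:1]=[CH2:2])=[CH2:5].CC(C)OC[CH:3]=[O:8]>>CC(C)OC[C@H:3]1[CH2:5][C:7](Br)=[CH:1][CH2:2][O:8]1`, which number do they mean?

Start with the bonds. Two have to be made: C5-C3, joining the methylene end beside the bromine-bearing C7 to the aldehyde carbon, and C2-O8, joining the other methylene end to the aldehyde oxygen. Among the drawn bonds, C3-O8, C5-C7 and C1-C2 each drop to a single bond, and C7-C1 rises to a double bond. The product is a six-membered ring of C3, C5, C7, C1, C2 and O8, with the bromine on C7 and the isopropoxymethyl chain on C3. The step drawn here, read from left to right, is a hetero-Diels-Alder reaction of a diene with a heterodienophile. The saddle point is endo, and its reacting atoms form a ring of six.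

There is one saddle point, then, but what is its height? From which starting point is it counted? What becomes of the number at another level of theory, on the same structures? And what becomes of it in a continuum solvent?

Take one convention to begin with. Unless something else is named, an energy here is an electronic energy at ωB97M-V/def2-TZVP on geometries from B3LYP-D3(BJ)/def2-SVP in the gas phase and a barrier is counted from the separated molecules. With that convention, the calculation gives a barrier of 20.9 kcal/mol at ωB97M-V/def2-TZVP//B3LYP-D3(BJ)/def2-SVP in the gas phase, in electronic energy, above the separated molecules. That zero is the two molecules, each on its own.

The path itself begins elsewhere, and the same saddle point carries a barrier of 24.9 kcal/mol at ωB97M-V/def2-TZVP//B3LYP-D3(BJ)/def2-SVP in the gas phase, in electronic energy, above the complex of the two partners. How far apart do the two zeros lie at the level that made the geometries? Counted from the complex of the two partners the barrier in electronic energy at B3LYP-D3(BJ)/def2-SVP in the gas phase is 5.9 kcal/mol higher than counted from the separated molecules. Keep basis-set superposition in mind: with a double-zeta basis, partners that sit close use each other's basis functions, so the complex and the saddle point both come out a few kcal/mol too low relative to the separated molecules.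

Now the level of theory, with the zero back at the separated molecules and the structures kept. Level after level on the same structures (the saddle point and the minima on both sides, from B3LYP-D3(BJ)/def2-SVP), the barrier in electronic energy above the separated molecules in the gas phase reads 14.9 kcal/mol at B3LYP-D3(BJ)/def2-SVP, 23.5 kcal/mol at B3LYP/6-31G(d), 17.3 kcal/mol at M06-2X/6-31G(d), 22.3 kcal/mol at ωB97X-D/def2-TZVP and 20.9 kcal/mol at ωB97M-V/def2-TZVP. Set against the level that made the geometries, in electronic energy in the gas phase, the change from B3LYP-D3(BJ)/def2-SVP to B3LYP/6-31G(d)//B3LYP-D3(BJ)/def2-SVP raises the barrier, counted from the separated molecules, by 8.6 kcal/mol. The next functional on that list goes the same way: in electronic energy in the gas phase, the change from B3LYP-D3(BJ)/def2-SVP to M06-2X/6-31G(d)//B3LYP-D3(BJ)/def2-SVP raises the barrier, counted from the separated molecules, by 2.4 kcal/mol. For the first range-separated functional of the pair at the triple-zeta basis, in electronic energy in the gas phase, the change from B3LYP-D3(BJ)/def2-SVP to ωB97X-D/def2-TZVP//B3LYP-D3(BJ)/def2-SVP raises the barrier, counted from the separated molecules, by 7.4 kcal/mol.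

The continuum models come last. Going from the gas phase to a conductor-like polarizable continuum model of toluene at B3LYP-D3(BJ)/def2-SVP, in electronic energy, raises the barrier, counted from the separated molecules, by 1.1 kcal/mol, and going from the gas phase to the SMD (solvation model based on density) continuum model of toluene at B3LYP-D3(BJ)/def2-SVP, in electronic energy, raises the barrier, counted from the separated molecules, by 1.1 kcal/mol. The other solvent comes next: going from the gas phase to a conductor-like polarizable continuum model of acetonitrile at B3LYP-D3(BJ)/def2-SVP, in electronic energy, raises the barrier, counted from the separated molecules, by 2.0 kcal/mol, and going from the gas phase to the SMD (solvation model based on density) continuum model of acetonitrile at B3LYP-D3(BJ)/def2-SVP, in electronic energy, raises the barrier, counted from the separated molecules, by 1.8 kcal/mol.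

And where does the step lead? The path closes with a reaction energy of -25.4 kcal/mol at ωB97M-V/def2-TZVP//B3LYP-D3(BJ)/def2-SVP in the gas phase, in electronic energy, between the minima at the two ends of the path. It also carries a reaction energy of -23.9 kcal/mol at B3LYP-D3(BJ)/def2-SVP in the gas phase, in electronic energy, between the minima at the two ends of the path.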